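`C[C:5](=O)[N@H+:6]([O-:8])[C:1]#N`

Two bonds carry this step: O8-C1 forms and N6-C1 breaks. In the reactant `C[C:5](=O)[N@H+:6]([O-:8])[C:1]#N` the nitrogen N6 holds four partners: the acetyl carbon C5, a hydrogen, the oxide oxygen O8 and the cyano carbon C1. N6 is drawn with a positive formal charge and O8 with a negative one. In the product `C[C:5](=O)[NH:6][O:8][C:1]#N` both formal charges are gone, and the cyano group sits on oxygen.

What does the moving carbon have to pass through? C1 leaves N6 and arrives at O8, and these two atoms are themselves bonded. At the saddle point the reacting atoms N6, O8 and C1 form a ring of three atoms. The acetyl group and the hydrogen stay on N6 throughout.

How high is that ring above the reactant, and how much does the answer depend on the level that is asked? A convention comes in here: barriers are counted from the minimum at the reactant end of the path; unless something else is named they are given in electronic energy, in the gas phase, at B3LYP-D3(BJ)/def2-SVP. The saddle point and the minima on both sides were optimised at that level, and every other level is a single point on those structures.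

What does the geometry's own level say? For the migration of the cyano group the calculation finds a 17.7 kcal/mol barrier in electronic energy above the minimum at the reactant end of the path at B3LYP-D3(BJ)/def2-SVP in the gas phase. Across the whole step it arrives at a reaction energy in electronic energy between the minima at the two ends of the path at B3LYP-D3(BJ)/def2-SVP in the gas phase that comes to -37.7 kcal/mol.

What remains when the dispersion correction is left out of the name and the basis set stays? The single points yield a 17.4 kcal/mol barrier in electronic energy above the minimum at the reactant end of the path at B3LYP/def2-SVP//B3LYP-D3(BJ)/def2-SVP in the gas phase. Against the starting level, going from B3LYP-D3(BJ)/def2-SVP to B3LYP/def2-SVP//B3LYP-D3(BJ)/def2-SVP, in electronic energy in the gas phase, moves the barrier, counted from the minimum at the reactant end of the path, by 0.3 kcal/mol, which counts as about the same. The two minima are then separated by a reaction energy in electronic energy between the minima at the two ends of the path at B3LYP/def2-SVP//B3LYP-D3(BJ)/def2-SVP in the gas phase that comes to -38.4 kcal/mol.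

Next comes a level with another functional and another basis set. Here the cyano shift has a 19.9 kcal/mol barrier in electronic energy above the minimum at the reactant end of the path at M06-2X/def2-TZVP//B3LYP-D3(BJ)/def2-SVP in the gas phase. As for the difference, going from B3LYP-D3(BJ)/def2-SVP to M06-2X/def2-TZVP//B3LYP-D3(BJ)/def2-SVP, in electronic energy in the gas phase, raises the barrier, counted from the minimum at the reactant end of the path, by 2.2 kcal/mol. From reactant to product this treatment has a reaction energy in electronic energy between the minima at the two ends of the path at M06-2X/def2-TZVP//B3LYP-D3(BJ)/def2-SVP in the gas phase that comes to -34.2 kcal/mol.

What of the last level, which shares that basis set? The same structures now carry a 19.6 kcal/mol barrier in electronic energy above the minimum at the reactant end of the path at ωB97M-V/def2-TZVP//B3LYP-D3(BJ)/def2-SVP in the gas phase. The step as a whole shows a reaction energy in electronic energy between the minima at the two ends of the path at ωB97M-V/def2-TZVP//B3LYP-D3(BJ)/def2-SVP in the gas phase that comes to -33.6 kcal/mol. Set beside the level of the geometries, going from B3LYP-D3(BJ)/def2-SVP to ωB97M-V/def2-TZVP//B3LYP-D3(BJ)/def2-SVP, in electronic energy in the gas phase, raises the barrier, counted from the minimum at the reactant end of the path, by 1.9 kcal/mol.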